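Question: for the step `C=[N:3][C:8](C)(O)[O:5][CH3:2]>>C[C:8](O)=[O:5].C=[N:3][CH3:2]`, how high is the barrier, how long are the bonds at the migrating methyl carbon at the saddle point, and where does the transition state lie between the two sides?

The forecaster could see the drawn structures, the list of bonds that change, the level and the medium. It could see nothing that the calculation gave. The structures show this. In the reactant `C=[N:3][C:8](C)(O)[O:5][CH3:2]` the carbon C8 carries four substituents: the imine nitrogen N3, a methyl group, a hydroxyl group and the oxygen O5, which in turn bears the methyl carbon C2. In the products the methyl carbon sits on nitrogen, in `C=[N:3][CH3:2]`, and C8 belongs to `C[C:8](O)=[O:5]`. Between these pictures C2-N3 forms, C2-O5 breaks and C8-N3 breaks, and C8-O5 rises to a double bond. The reacting atoms C2, O5, C8 and N3 make a ring of four at the transition state.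

From this the forecaster reasoned toward a barrier. It thought that a methyl group handed over inside a ring of four atoms could not reach the linear arrangement that it would prefer. The oxygen and the nitrogen were expected to stand at roughly a right angle as seen from the methyl carbon. Such a bent geometry should cost much energy, the forecaster argued, even in a step that it expected to release energy. On the lengths, the forecaster pictured both bonds at C2 as roughly half made. It expected the distance to nitrogen to be slightly the longer one, since the methyl group should still be closer to its origin. On the position, the forecaster judged that the energy released would pull the structure toward the reactant, but that the ring would force an even involvement of both partners. The forecaster concluded that the transition state would be central.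

Now the geometry of the saddle point. The calculation gives C2-N3 at 2.06 Å and C2-O5 at 2.08 Å and C8-N3 at 1.52 Å at the transition state. A word on terms comes next: by bond order is meant the Wiberg bond order in the IAO basis, by charge the IAO charge, at B3LYP-D3(BJ)/def2-SVP on the data set's geometries. With that said, the calculation gives a bond order of 0.45 for C2-N3 at the transition state and a bond order of 0.43 for C2-O5. The bonds at C8 show a bond order of 0.84 for C8-N3 and a bond order of 1.14 for C8-O5. On how far each bond at the methyl carbon has come: C2-N3 stands at 43% of its change in bond order, and C2-O5 stands at 56% of its change in bond order. For the bond from C8 to nitrogen, C8-N3 stands at 13% of its change in bond order. Set against the two bonds at the methyl carbon: at the transition state, C8-N3 is less advanced than C2-N3, and at the transition state, C2-O5 is further along than C8-N3. Over all three, on average the three forming and breaking bonds stand at 37% of their change in bond order at the transition state. The calculation also gives a synchronicity of 0.68 at the transition state.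

The remaining question is the height, and for that a convention is needed: unless something else is named, an energy here is an electronic energy at B3LYP-D3/TZVP in the gas phase, and a barrier is counted from the reactant as the data set optimised it on its own. The RGD1 data set gives the energies, at B3LYP-D3/TZVP; ours, on the set's geometries, are the bond orders and charges, at B3LYP-D3(BJ)/def2-SVP; the set assigned the saddle point to this reaction with a trained classifier, and it reports no path followed from it at a DFT level. For the forward direction the calculation gives a barrier in electronic energy at B3LYP-D3/TZVP in the gas phase (above the reactant as the data set optimised it on its own) that comes to 63.1 kcal/mol. Between the two sides the calculation gives a reaction energy in electronic energy at B3LYP-D3/TZVP in the gas phase (between the molecules of the two sides, each as the data set optimised it on its own) that comes to -6.3 kcal/mol. For the back reaction it gives a reverse barrier in electronic energy at B3LYP-D3/TZVP in the gas phase (above the separate products, each as the data set optimised it on its own) that comes to 69.3 kcal/mol.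

The verdicts follow, item by item. On the forming bond: the blind forecast of 2.05 Å for C2-N3 at the transition state came out 0.01 Å too short, which counts as a hit. On the breaking bond at the methyl carbon: the forecast of 1.95 Å for C2-O5 came out 0.13 Å too short, which counts as a hit. On the height: the blind forecast of 48.0 kcal/mol for the barrier in electronic energy at B3LYP-D3/TZVP in the gas phase (above the reactant as the data set optimised it on its own) came out 15.1 kcal/mol too low. On the position of the saddle point: the blind forecast that the transition state would be central does not hold: this is an early transition state.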